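`CS[C:4](=[S:9])[O:6][c:8]1ccccc1-c1ccc(Br)cc1>>CS[C:4]([S:9][c:8]1ccccc1-c1ccc(Br)cc1)=[O:6]`

`CS[C:4](=[S:9])[O:6][c:8]1ccccc1-c1ccccc1Cl>>CS[C:4]([S:9][c:8]1ccccc1-c1ccccc1Cl)=[O:6]`

As drawn, from left to right, either reaction is a 1,3 shift of an aryl group from oxygen to sulfur in O-aryl thiono compounds.

The single change between the two structures stands on the outer aryl ring: the 4-bromophenyl member carries a bromine atom on the ring carbon opposite the carbon that joins the two rings, and the 2-chlorophenyl member carries a chlorine atom on a ring carbon directly beside that joining carbon. The rest of the drawing is the same in both. Each reactant is a biaryl. Its inner ring holds C8, which is bonded to O6, and the outer aryl ring is attached at a ring carbon next to C8. O6 is bonded in turn to C4, a thiocarbonyl carbon that is double-bonded to S9 and also bears a methylsulfanyl group. In both reactions C8-S9 forms and C8-O6 breaks. O6-C4 rises to a double bond, and C4-S9 drops to a single bond. The halogen stands on neither a reacting atom nor an atom bonded to one: in each member it sits on the outer ring. Each product has C4 as a carbonyl carbon, double-bonded to O6 and single-bonded to S9 and to the sulfur of the methylsulfanyl group, while S9 links C4 to C8 of the biaryl.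

Either member's barrier starts from the reactant at its lowest located minimum; the kind of energy and the level stay the same throughout: electronic energy, at B3LYP-D3(BJ)/def2-SVP; one set of geometries, from the gas phase, serves both media; gaps of 1.0 kcal/mol or less are left uncalled.

The 4-bromophenyl member comes to a barrier of 40.8 kcal/mol in the gas phase, the 2-chlorophenyl member to one of 42.0 kcal/mol; between the two lies a gap of 1.2 kcal/mol, the 4-bromophenyl member being the lower.

For the 4-bromophenyl member the barrier in a conductor-like polarizable continuum model of acetonitrile is 42.0 kcal/mol, for the 2-chlorophenyl member it is 42.7 kcal/mol; the gap, 0.7 kcal/mol, is too close to call.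

Going from the gas phase to the conductor-like model of acetonitrile, the barrier of the 4-bromophenyl member moves by +1.2 kcal/mol, that of the 2-chlorophenyl member by +0.7 kcal/mol; the gap between the two, counted as the 2-chlorophenyl member's barrier less the 4-bromophenyl member's, changes from +1.2 kcal/mol to +0.7 kcal/mol, by 0.5 kcal/mol.

Across 160 counted pairs of 145 reactions in this class, the sizes of the moves have these medians: 0.3 kcal/mol for a barrier, 0.2 kcal/mol for a gap; for eight of ten gaps the move is 0.6 kcal/mol or less; 41 of the pairs have a gap that is called in the gas phase: in the conductor-like model of acetonitrile the order is kept in 31 of these, turned round in none and too close to call in 10; this pair is among those counted.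

With a further pair of the class in view, take the gap in the gas phase as the estimate of the gap in the conductor-like model of acetonitrile, usually to within 0.6 kcal/mol; against a gap's 0.2 kcal/mol, a barrier's own median move is 0.3 kcal/mol: more, but not twice as much; these numbers are on the change of medium alone, not on how true the continuum model is.

The gap of this pair moves by 0.5 kcal/mol, which lies within the 0.6 kcal/mol that covers eight cases of ten; the 4-bromophenyl member has the lower barrier in the gas phase; in the conductor-like model of acetonitrile the two are too close to call.

How often such an estimate holds was counted on some computed cases of the class; for further cases it may hold less often.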